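`C=C[C:9]#[N+:2][O-:6].c1coc([C:8]#[N:4])n1`

Reading the groups off the drawing: C9 carries a vinyl group and is triply bonded to N2, and N2 carries O6, which gives a chain of C9, N2 and O6 ending in oxygen. C8 carries an oxazole ring, attached through the ring carbon that stands between the ring oxygen and the ring nitrogen, and C8 is triply bonded to N4.

The reaction as drawn: `C=C[C:9]#[N+:2][O-:6].c1coc([C:8]#[N:4])n1>>C=C[c:9]1[n:2][o:6][c:8](-c2ncco2)[n:4]1`.

As drawn, from left to right, this step is a 1,3-dipolar cycloaddition of a nitrile oxide to a nitrile.

Notes on the two partners. The nitrile oxide `C=C[C:9]#[N+:2][O-:6]` has formal charges on two of its three reacting atoms: plus on N2, minus on O6, and none on C9. The nitrile `[N:4]#[C:8]c1ncco1` brings two reacting atoms, C8 and N4, neither with a formal charge. The oxygen and nitrogen of the oxazole ring carry no labels and belong to none of the bonds that change. The vinyl double bond is also drawn the same on both sides of the arrow.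

Two bonds form, and each joins one molecule to the other. C9-N4 forms between the carbon end of the nitrile oxide and the nitrogen of the nitrile. O6-C8 forms between the oxygen end of the nitrile oxide and the carbon of the nitrile. C9-N2, triple on the left, is a double bond in the product, and N4-C8, also triple on the left, is a double bond there as well.

The formal charges on N2 and O6 are gone on the right. What is new is an oxadiazole ring made of C9, N2, O6, C8 and N4, in which C9 bears the vinyl group and C8 bears the oxazole ring.

Geometries from B3LYP-D3(BJ)/def2-SVP; on them electronic energies in the gas phase, barriers from the separated molecules.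

This step's barrier is 15.4 kcal/mol at M06-2X/def2-TZVP and 12.3 kcal/mol at ωB97M-V/def2-TZVP: it moves by -3.1 kcal/mol.

Eight of ten of the 56 steps of its class computed alike show a move between -3.3 kcal/mol and -2.1 kcal/mol, with a median of -2.9 kcal/mol: this step lies inside that span.

For a next step of this class computed alike: add the class's median to the barrier at M06-2X/def2-TZVP and allow for 0.8 kcal/mol: in eight of ten or more of these steps the sum lay that near the barrier at ωB97M-V/def2-TZVP.

This step's own sum, 12.5 kcal/mol, misses its barrier at ωB97M-V/def2-TZVP by 0.2 kcal/mol: within the allowance; without the median added the miss is 3.1 kcal/mol; this step is itself among the 56 steps counted.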